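The question: for `COC(=O)[C:3]1=[C:6](c2ccc(Cl)cc2)[CH2:4][C:9](=[O:5])[CH2:2]1>>COC(=O)[C:3]([C:6](c1ccc(Cl)cc1)=[CH2:4])=[CH2:2].[C-:9]#[O+:5]`, which bonds have to change, and what does the barrier of this step come to among the steps of its class?

The bonds to be broken are C4-C9 and C2-C9, the two ring bonds of the carbonyl carbon C9. The step drawn here, read from left to right, is a cheletropic loss of carbon monoxide from a cyclic ketone to a diene.

The reactant `COC(=O)[C:3]1=[C:6](c2ccc(Cl)cc2)[CH2:4][C:9](=[O:5])[CH2:2]1` has a carbocyclic ring of five atoms: C3, C6, C4, C9 and C2. C9 carries O5 as its ketone oxygen, and its two ring neighbours are the methylene carbons C4 and C2. Across the ring from C9 stands the double bond C6-C3. C6 bears the para-chlorophenyl group and is joined to C4. C3 bears the methyl ester group and is joined to C2. C4 and C2 carry two hydrogens each and no other substituent.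

Two bonds break in this step, both at C9, and no bond forms between atoms that were unbonded in the reactant. Four bonds change order as drawn. C4-C6 rises to a double bond, and C3-C2 rises to a double bond. C6-C3 drops to a single bond, and C9-O5 rises to a triple bond. One molecule becomes two. What is new in the organic product is an open chain with two terminal methylene groups, C4 on the carbon bearing the aryl group and C2 on the carbon bearing the ester, in the diene `C=C(C(=C)c1ccc(Cl)cc1)C(=O)OC`. C9 now bears O5 alone, as carbon monoxide `[C-]#[O+]`.

Geometries from B3LYP-D3(BJ)/def2-SVP; on them electronic energies in the gas phase, barriers from the reactant at its lowest located minimum. Between B3LYP/def2-SVP and B3LYP-D3(BJ)/def2-SVP this step's barrier moves by -2.6 kcal/mol: from 57.2 kcal/mol to 54.6 kcal/mol. For that change the class's median is -1.1 kcal/mol over 378 steps computed alike; eight of ten lie between -1.8 kcal/mol and -0.6 kcal/mol; this step lies under the lower end of that span. For a next step of this class computed alike: add the class's median to the barrier at B3LYP/def2-SVP and allow for 0.7 kcal/mol: so near the sum came to the barrier at B3LYP-D3(BJ)/def2-SVP in eight of ten or more of these steps. Tried on this step: 56.1 kcal/mol expected, 54.6 kcal/mol found at B3LYP-D3(BJ)/def2-SVP: off by 1.5 kcal/mol, outside the allowance.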